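Notes to self on one step. The forecaster saw only the structures, the bonds that change and the question asked; it saw no computed number. The step as drawn: `[C@@H]1(C(N[C@H]([CH:2]=[C:3]1[O:9][CH2:7][CH:6]=[CH2:5])CCc1ccc(O)cc1)(C)C)Cc1ccc(O)cc1>>[C@@H:2]1([C@@H](NC([C@H](Cc2ccc(O)cc2)[C:3]1=[O:9])(C)C)CCc1ccc(cc1)O)[CH2:5][CH:6]=[CH2:7]`. Read left to right, the step is the Claisen rearrangement of an allyl enol ether.

Reading the drawing: the ring is six-membered and holds one nitrogen. In the reactant C3 carries O9, and O9 carries the allyl chain through C7, C6 and C5. C3-C2 and C5-C6 are the double bonds there, while in the product O9-C3 and C6-C7 are. C7-O9 breaks and C5-C2 forms, which puts the allyl group on C2 of a ring ketone.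

The forecaster reasoned that the carbon-oxygen bond would break ahead of the new carbon-carbon bond. It expected C7-O9 to be clearly stretched at the transition state, with C5-C2 long. The forecaster thought that bonding at the more substituted C2 would cost something and keep the forming bond fairly long. It also expected the formation of the carbonyl group to keep that bond long. The forecaster assumed that the ring nitrogen would give no electronic help. For the barrier, it reasoned from the parent rearrangement that alkyl substitution should lower the height slightly, and it thought that the cost at C2 would offset part of that gain.

Now the calculation. The origin of both energies and geometries is the neural network potential OrbMol v2. Values are gas-phase electronic energy, measured from the reactant-side minimum. For this step the calculation arrives at a barrier that comes to 34.2 kcal/mol. The blind guess of 29.0 kcal/mol for the barrier turned out 5.2 kcal/mol too low. The energy balance of the step is a -23.9 kcal/mol reaction energy between the two end minima. A single starting conformer stands behind the barrier.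

On to the bonds. GFN2-xTB gave the Wiberg bond orders. The two bonds drawn as made and broken stand at C5-C2 with a bond order of 0.36 at the transition state and C7-O9 with a bond order of 0.44. The enol part shows C3-C2 with a bond order of 1.42 and O9-C3 with a bond order of 1.38. The allyl part has C6-C7 with a bond order of 1.39 and C5-C6 with a bond order of 1.51.

Lengths next. For the forming bond, the optimised structures have a C5-C2 separation of 1.53 Å at the path's product end and a C5-C2 distance of 2.19 Å at the saddle. The forecast of 2.27 Å for C5-C2 proved 0.08 Å too long. On the carbon-oxygen side, the computed geometries give C7-O9 of length 1.43 Å at the reactant end of the path and a C7-O9 distance of 1.89 Å in the transition structure. The guess of 1.95 Å for C7-O9 turned out 0.06 Å too long. The potential stands in for ωB97M-V in def2-TZVPD. The energy of the saddle point was lowered by three tenths of a kcal/mol, a shift fitted to DFT on related steps.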